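The forecaster thought at once of a methyl shift tied to a fragmentation. I keep that in mind and read the structures for myself.

The reactant is `CC(=O)N(C)N=O`. With labels it is `C[N:1]([N:7]=O)[C:3](=O)[CH3:8]`. N1 carries a methyl group, the nitroso nitrogen N7 and the carbonyl carbon C3. C3 carries the methyl carbon C8. The products are `C[N:1]=[C:3]=O` and `[CH3:8][N:7]=O`. I set the two sides next to each other. C8-N7 forms. C8-C3 breaks. N1-N7 breaks. N1-C3 rises to a double bond. The four reacting atoms N1, C3, C8 and N7 make a ring of four at the saddle point.

Now the forecaster's reasoning. The forecaster pictured the methyl group bridging C3 and N7 inside that small ring. It reasoned that a saturated methyl group has no lone pair and no pi system to support a bridging position. The forecaster held that the group would therefore hang on two weak partial bonds, and that this should be costly. It thought the nitroso nitrogen a poor taker of the methyl group. It reasoned that three bonds reorganising in a four-membered ring with such a migrating group should give a high barrier. The forecaster expected the new bond to N7 to be still long at the saddle point. It expected the bond between the two nitrogens to be stretched from its single-bond length. The forecaster judged that all changes would be about equally advanced, and that the transition state would therefore be central.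

I turn to the geometry. The calculation gives lengths of 2.14 Å for C8-N7 and 2.12 Å for C8-C3 and 1.91 Å for N1-N7 at the transition state.

I want bond orders next, and a convention comes with them: bond orders are Wiberg bond orders in the IAO basis and charges are IAO charges, at B3LYP-D3(BJ)/def2-SVP on the data set's geometries. On how far each bond has come: C8-N7 has made 40% of its change in bond order at the transition state, and C8-C3 has made 64% of its change in bond order. For the nitrogen-nitrogen bond, N1-N7 has made 62% of its change in bond order. By this measure the changes are less evenly advanced than the forecaster guessed, with the forming bond behind both breaking bonds. The calculation also gives N1-C3 with a bond order of 1.58. As a whole, on average the three forming and breaking bonds stand at 55% of their change in bond order. The calculation adds a synchronicity of 0.86 at the transition state.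

Now I need energies, and I fix the convention: barriers are counted from the reactant as the data set optimised it on its own; unless something else is named they are given in electronic energy, in the gas phase, at B3LYP-D3/TZVP. The energies are the RGD1 data set's own, at B3LYP-D3/TZVP; the set assigned the saddle point to this reaction with a trained classifier and reports no path followed from it at a DFT level; bond orders and charges are ours, at B3LYP-D3(BJ)/def2-SVP on the data set's geometries. For the climb the calculation gives a barrier of 71.9 kcal/mol in electronic energy at B3LYP-D3/TZVP in the gas phase (above the reactant as the data set optimised it on its own). For the balance of the two sides it gives a reaction energy of 20.9 kcal/mol in electronic energy at B3LYP-D3/TZVP in the gas phase (between the molecules of the two sides, each as the data set optimised it on its own). For the way back it gives a 51.0 kcal/mol reverse barrier in electronic energy at B3LYP-D3/TZVP in the gas phase (above the separate products, each as the data set optimised it on its own).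

I go through the guesses one at a time. On the new bond to the methyl carbon: the blind forecast of 2.10 Å for C8-N7 at the transition state came out 0.04 Å too short, which counts as a hit. On the bond between the nitrogens: the forecast of 1.90 Å for N1-N7 came out 0.01 Å too short, which counts as a hit. On the place of the saddle point: the blind forecast that the transition state would be central holds: this is a central transition state. On the height: the blind forecast of 50.0 kcal/mol for the barrier in electronic energy at B3LYP-D3/TZVP in the gas phase (above the reactant as the data set optimised it on its own) came out 21.9 kcal/mol too low.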